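The forecaster thought of the four-membered ring at its first look at the structures. Here is the step as drawn: `CC[C@@:5]1(c2ncco2)[CH2:1][C:9](=O)[O:4]1>>CC[C:5](c1ncco1)=[O:4].O=[C:9]=[CH2:1]`. As drawn, from left to right, this step is a [2+2] cycloreversion of a beta-lactone to a ketene and a carbonyl compound. You have only the drawing so far, so stay with it for a moment. Walk around the ring with me: C5, C1, C9, O4, and back to C5. C5 is a quaternary carbon that carries an ethyl group and an oxazole ring besides its two ring bonds. C1 is a plain methylene between C5 and C9, and C9 bears a carbonyl oxygen outside the ring. Two bonds break, C1-C5 and O4-C9. Across the arrow, C5 and O4 end up in the ketone, with the ethyl group and the oxazole ring still in place, while C1 and C9 leave as ketene. C5-O4 rises to a double bond, and C1-C9 rises to a double bond.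

How hard should that be? The forecaster reasoned that splitting this ring with no catalyst would be hard. It argued that a fully synchronous shift of electrons over four centres would be unfavourable, and that the alternative would be a highly polar transition state. Which ring bond should stretch further? The forecaster reasoned that a long C1-C5 would make C5 an oxygen-stabilised cationic centre, helped by the ethyl group and the heteroaryl ring. It thought that the negative charge on C1 would spread into the ester carbonyl as an enolate. The opposite case was thought to put an acylium-like cation on C9 and a bare alkoxide on O4. The forecaster judged that charge distribution to be the poorer one. The forecaster concluded that C1-C5 would be well stretched at the transition state, and that O4-C9 would have only begun to lengthen. And the height? The forecaster assumed that the groups on C5 would ease the climb relative to an unsubstituted lactone, but that breaking a carbon-carbon and a carbon-oxygen single bond would still be costly. The forecaster inferred that the transition state would sit roughly midway along the path.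

Now leave the drawing and turn to the calculation. Take the ring bond C1-C5, where the optimised structures have a C1-C5 distance of 1.55 Å at the reactant end of the path, then a C1-C5 distance of 2.40 Å at the transition state. The forecast of 2.25 Å for C1-C5 is 0.15 Å shorter than the calculated value and counts as a hit. The other ring bond, O4-C9, comes with an O4-C9 distance of 1.37 Å at the reactant end of the path, then an O4-C9 distance of 1.62 Å at the transition state. The forecast of 1.85 Å for O4-C9 is 0.23 Å longer than the calculated value.

What motion carries the ring apart? The calculation locates a saddle point with a single imaginary frequency of 425i cm-1, and the path has a single stage. As for that motion, C1-C5 makes up 45% of the stretching of the two breaking bonds in the imaginary mode, and O4-C9 makes up 55% of the stretching of the two breaking bonds in the imaginary mode.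

Now a word on what we count: the bond orders are of Wiberg's kind, in the IAO basis and the charges are IAO charges, at B3LYP-D3(BJ)/def2-SVP. How far have the four changing bonds come? The two ring bonds show a bond order of 0.29 for C1-C5 at the transition state and a bond order of 0.60 for O4-C9. The other two carry a bond order of 1.34 for C1-C9 and a bond order of 1.30 for C5-O4. Put as progress, C1-C5 stands at 70% of its change in bond order, and O4-C9 stands at 43% of its change in bond order. On average the two breaking bonds stand at 56% of their change in bond order. At the transition state, O4-C9 is less advanced than C1-C5. Where on the path does that place the saddle point? The blind forecast that the transition state would be central holds: the saddle point is central.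

That leaves the energies, and they need one convention: what follows is electronic energy at ωB97M-V/def2-TZVP on geometries from B3LYP-D3(BJ)/def2-SVP in the gas phase wherever nothing else is named, with each barrier counted from the minimum at the reactant end of the path. The step as a whole carries a reaction energy in electronic energy between the minima at the two ends of the path at ωB97M-V/def2-TZVP//B3LYP-D3(BJ)/def2-SVP in the gas phase that comes to 22.8 kcal/mol. What does a continuum medium do to the height of the climb? Going from the gas phase to the SMD (solvation model based on density) continuum model of acetonitrile at B3LYP-D3(BJ)/def2-SVP, in electronic energy, moves the barrier, counted from the reactant at its lowest located minimum, by 0.5 kcal/mol, which counts as about the same. Going from the gas phase to the SMD (solvation model based on density) continuum model of toluene at B3LYP-D3(BJ)/def2-SVP, in electronic energy, moves the barrier, counted from the reactant at its lowest located minimum, by 0.5 kcal/mol, which counts as about the same. And how high is the climb itself? With the saddle point and the minima on both sides kept as optimised at B3LYP-D3(BJ)/def2-SVP, the barrier in electronic energy above the minimum at the reactant end of the path in the gas phase comes to 48.3 kcal/mol at B3LYP-D3(BJ)/def2-SVP, 46.1 kcal/mol at B3LYP-D3(BJ)/def2-TZVP, 56.9 kcal/mol at ωB97X-D/6-311+G(d,p), 56.4 kcal/mol at ωB97X-D/def2-TZVP and 56.4 kcal/mol at ωB97M-V/def2-TZVP. The blind forecast of 46.0 kcal/mol for the barrier in electronic energy above the minimum at the reactant end of the path at ωB97M-V/def2-TZVP//B3LYP-D3(BJ)/def2-SVP in the gas phase lies 10.4 kcal/mol under the calculated value.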